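`FC(F)(F)[C:3]#[N+:6][O-:2].CO[C@H](C)[CH:4]=[O:5]`

A trifluoromethyl group sits on C3 of `FC(F)(F)[C:3]#[N+:6][O-:2]`, where C3 is triply bonded to N6 and N6 carries O2; the drawing puts a formal positive charge on N6 and a formal negative charge on O2. In `CO[C@H](C)[CH:4]=[O:5]`, C4 bears a hydrogen and is doubly bonded to O5, and the carbon next to C4 is a stereocentre with a methoxy group, a methyl group and a hydrogen. The product is `CO[C@H](C)[C@H:4]1[O:2][N:6]=[C:3](C(F)(F)F)[O:5]1`. The step drawn here, read from left to right, is a 1,3-dipolar cycloaddition of a nitrile oxide to a carbonyl group.

The product side holds one molecule, a neutral five-membered ring of two oxygens, one nitrogen and two carbons. Two bonds are new there: C3-O5 joins the nitrile oxide carbon to the carbonyl oxygen, and O2-C4 joins the nitrile oxide oxygen to the carbonyl carbon. No drawn bond breaks. O5-C4 drops to a single bond. C3-N6 is drawn as a double bond in the product, in place of the triple bond of the nitrile oxide. The formal charges of N6 and O2 are absent from the product, and C4, bonded to O2, O5, a hydrogen and the methoxy-bearing carbon, is drawn as a new stereocentre.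

Electronic energies in the gas phase are used throughout; one set of geometries, optimised at B3LYP-D3(BJ)/def2-SVP, serves both levels; each reaction energy is taken between the separate, relaxed molecules of the two sides. From B3LYP/def2-SVP to B3LYP-D3(BJ)/def2-SVP this step's reaction energy goes from -31.8 kcal/mol to -36.9 kcal/mol; that is a shift of -5.1 kcal/mol. Among the 73 steps counted for this class, the median shift is -5.1 kcal/mol and eight of ten fall between -5.7 kcal/mol and -4.2 kcal/mol; this step is among those counted and lies inside that span. With a further step of this class in hand, take 5.1 kcal/mol off the value at B3LYP/def2-SVP, and the result estimates its reaction energy at B3LYP-D3(BJ)/def2-SVP; the margin is 0.9 kcal/mol (how far the span above reaches from its median); the margin tells how well the one level can stand in for the other in this class, not how accurate either is. Worked on this step, -31.8 kcal/mol less 5.1 kcal/mol makes -36.9 kcal/mol: the value at B3LYP-D3(BJ)/def2-SVP, to the tenth.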